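`C/[CH:9]=[CH:10]/C(F)(F)F.O=[N+]([O-])c1ccc([C:3](=[O:7])[O:4][OH:5])cc1`

The double bond C9-C10 in `C/[CH:9]=[CH:10]/C(F)(F)F` has a different group at each end: C9 carries a methyl group, C10 a trifluoromethyl group, and each carbon also bears one hydrogen. The other partner, `[O:7]=[C:3]([O:4][OH:5])c1ccc([N+](=O)[O-])cc1`, holds a chain of atoms C3, O4, O5 and H5. C3 is double-bonded to O7 and is attached to a benzene ring whose para position carries a nitro group; O4 and O5 are joined by a single bond, and H5 is bonded to O5. The reaction as drawn is `C/[CH:9]=[CH:10]/C(F)(F)F.O=[N+]([O-])c1ccc([C:3](=[O:7])[O:4][OH:5])cc1>>C[C@H:9]1[C@H:10](C(F)(F)F)[O:5]1.O=[N+]([O-])c1ccc([C:3]([OH:7])=[O:4])cc1`. The step drawn here, read from left to right, is an epoxidation of an alkene by a peracid (the Prilezhaev reaction).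

The drawing fixes what has to change. O5 leaves O4 and ends up attached to both C9 and C10. C9-O5 and C10-O5 form, O5-O4 breaks, O5-H5 breaks and H5-O7 forms. C9-C10 drops to a single bond, C3-O7 drops to a single bond and O4-C3 rises to a double bond. The product `C[C@@H:9]1[O:5][C@H:10]1C(F)(F)F` is a three-membered ring of two carbons and one oxygen. In the other product, `[O:4]=[C:3]([OH:7])c1ccc([N+](=O)[O-])cc1`, the former H5 is bonded to O7. The drawing leaves the sequence of these changes open, and their energy as well.

The level here is B3LYP-D3(BJ)/def2-SVP in the gas phase and the kind of energy electronic energy, save where another is named; a barrier is measured from the complex of the two partners. Bond orders are Wiberg bond orders in the IAO basis and charges are IAO charges.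

Attention belongs on O5 and its contacts with C9, C10, O4 and H5, and on the contact between H5 and O7. In the calculation, the point at 26% of the stretch of the path in which the bonds change has an electronic energy at B3LYP-D3(BJ)/def2-SVP in the gas phase of 17.3 kcal/mol above the complex of the two partners, with 2.22 Å for C9-O5 (bond order 0.16), 2.19 Å for C10-O5 (0.17), 1.63 Å for H5-O7 (0.14), 1.00 Å for O5-H5 (0.72), 1.67 Å for O5-O4 (0.72).

Where does the transition state lie? The transition state is reached at 43% of the stretch of the path in which the bonds change. How high does it stand? The path's own figure is a barrier of 19.8 kcal/mol above the complex of the two partners, in electronic energy at B3LYP-D3(BJ)/def2-SVP in the gas phase. Beside it stands a barrier of 28.4 kcal/mol above the complex of the two partners, in electronic energy at ωB97M-V/def2-TZVP//B3LYP-D3(BJ)/def2-SVP in the gas phase. How far have the bond changes come at that point? Judged by how far the bond changes have come at the transition state, 29% on average (under 40% early, over 60% late), the transition state is early; the per cent of the stretch says where it lies on the way, which is another measure. Which of C9-O5 and C10-O5 has come further there? At the transition state, C10-O5 and C9-O5 are about equally far along. And how does O5-O4 stand against O5-H5 at that place? At the transition state, O5-O4 is further along than O5-H5.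

Do the bonds change together or one after the other? Along the path O5-H5 lags behind O5-O4, and along the path O5-H5 lags behind C10-O5. Along the path H5-O7 and O5-H5 change together. The path runs in one stage. Where does each of the breaking bonds at O5 reach the midpoint of its change? O5-O4 reaches half of its change at 45% of the stretch of the path in which the bonds change, and O5-H5 reaches half of its change at 80% of that stretch.

The atoms to watch next are H5, O5 and O7. On the computed path, the point at 75% of the stretch of the path in which the bonds change has an electronic energy at B3LYP-D3(BJ)/def2-SVP in the gas phase of 6.1 kcal/mol above the complex of the two partners, with 1.79 Å for C9-O5 (bond order 0.63), 1.71 Å for C10-O5 (0.72), 1.40 Å for H5-O7 (0.34), 1.16 Å for O5-H5 (0.51), 2.12 Å for O5-O4 (0.13). At 75% of that stretch the path is not yet at its end: the energy there lies 61.3 kcal/mol above the minimum at the product end of the path. The step has a reaction energy between the minima at the two ends of the path, in electronic energy at B3LYP-D3(BJ)/def2-SVP in the gas phase that comes to -55.2 kcal/mol.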